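Two bonds have to be broken in `C[C:7]1=[C:3](C(F)(F)F)[C@H:10]2[O:4][C:11](=O)[C@:8]1(Cl)[CH:5]=[CH:1]2>>O=[C:11]=[O:4].C[c:7]1[c:8](Cl)[cH:5][cH:1][cH:10][c:3]1C(F)(F)F`, C8-C11 and C10-O4, and none has to be made between atoms that were apart. The reactant is a lactone whose two ends are C8 and C10. The ester unit links them through C11, which carries the carbonyl oxygen and is bonded to C8, and through O4, which is bonded to C10. Two other links join the same pair of atoms: C7 and C3, doubly bonded to each other, and C5 and C1, likewise doubly bonded to each other. C8 carries a chlorine atom besides its bonds to C7, C5 and C11, and C10 carries a hydrogen atom besides its bonds to C3, C1 and O4. Next to C8 stands C7 with a methyl group; next to C10 stands C3 with a trifluoromethyl group. C5 and C1 each bear one hydrogen atom. C11 and O4 leave as carbon dioxide, in which O4-C11 rises to a double bond. The six carbon atoms that remain make up a benzene ring, in which C8 now bears chlorine as its one substituent and C10 its hydrogen atom as its one substituent. We have computed 47 reactions of this reaction's class ourselves and counted them into a card (a summary in numbers, counted over reactions of one class); as drawn, each of them is a retro-Diels-Alder loss of carbon dioxide from the bicyclic adduct of a 2-pyrone and an alkyne; all of them start from the adduct of 2-pyrone, or a 2-pyrone with one group at position 3, 4, 5 or 6, and a disubstituted alkyne; their size: 11 to 15 non-hydrogen atoms in all. A barrier counts from the minimum at the reactant end of the path; all energies are electronic, at ωB97M-V/def2-TZVP//B3LYP-D3(BJ)/def2-SVP in the gas phase. The barriers on the card centre on a median of 19.2 kcal/mol and, for eight of ten, stay between 16.9 kcal/mol and 21.3 kcal/mol. The card's test on itself: each member is left out in turn and given the median of the others; the mean absolute error is 1.9 kcal/mol, and 68% of the estimates lie within two kcal/mol. This reaction's own estimate, made without it, is 19.3 kcal/mol. 18.4 kcal/mol is the barrier from this reaction's own calculation. Among the card's barriers this one lies inside the span that holds eight of ten. At 0.9 kcal/mol too high, the estimate's miss is smaller than the card's mean error of 1.9 kcal/mol. At the saddle point, for C8-C11 the card's middle eight tenths run from 1.67 Å to 1.81 Å, the card's estimate is 1.73 Å, the calculated length 1.83 Å; for C10-O4 the card's middle eight tenths run from 1.88 Å to 1.96 Å, the card's estimate is 1.93 Å, the calculated length 1.86 Å.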